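The groups on the reacting atoms can be read from the reaction as drawn: `CC(=O)O[CH:2]=[CH2:9].O=[N+]([O-])c1cccc([C:5](=[O:3])[O:6][OH:8])c1>>CC(=O)O[C@H:2]1[CH2:9][O:8]1.O=[N+]([O-])c1cccc([C:5]([OH:3])=[O:6])c1`. As drawn, from left to right, this step is an epoxidation of an alkene by a peracid (the Prilezhaev reaction).

The alkene partner, `[CH2:9]=[CH:2]OC(C)=O`, is vinyl acetate. Its C2 carries one hydrogen and the ester oxygen of the acetate group, and its C9 is a methylene end with two hydrogens, so the two alkene carbons are unequally substituted. The oxidant, `[O:3]=[C:5]([O:6][OH:8])c1cccc([N+](=O)[O-])c1`, is meta-nitroperbenzoic acid. C5 is the carbon of its peroxycarbonyl group: it is joined to the aromatic ring, double-bonded to O3 and single-bonded to O6, and O6 continues through the peroxide link to O8, which bears H8. The nitro group stands on the ring meta to C5 and takes part in none of the bonds that change.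

O8 is the atom transferred to the alkene. C9-O8 and C2-O8 form, and C9-C2 drops to a single bond. On the peracid side O8-O6 breaks, and O8-H8 breaks as well. H8 passes to O3, where the new bond H8-O3 forms. C5-O3 drops to a single bond, and O6-C5 rises to a double bond.

New in `CC(=O)O[C@H:2]1[CH2:9][O:8]1` is a three-membered ring of C2, C9 and O8, an epoxide, with the acetate group still on C2 and one configuration drawn at that carbon. The other product, `[O:6]=[C:5]([OH:3])c1cccc([N+](=O)[O-])c1`, is meta-nitrobenzoic acid, with the former H8 on O3 as its hydroxyl group and O6 as its carbonyl oxygen.

The geometries come from B3LYP-D3(BJ)/def2-SVP; the barriers, electronic energies in the gas phase, count from the separated molecules. The barrier of this step: 14.0 kcal/mol at B3LYP/def2-SVP; 9.0 kcal/mol at B3LYP-D3(BJ)/def2-SVP; the move, -5.0 kcal/mol. The 149 steps of its class computed alike show -4.3 kcal/mol in the median for that change, eight of ten between -5.4 kcal/mol and -3.5 kcal/mol: this step lies inside that span. In eight of ten or more of these steps the class's median, added to the barrier at B3LYP/def2-SVP, gave the barrier at B3LYP-D3(BJ)/def2-SVP to within 1.1 kcal/mol: on a next step of the class computed alike allow for that much. For this step the sum is 9.7 kcal/mol and the barrier at B3LYP-D3(BJ)/def2-SVP 9.0 kcal/mol: 0.7 kcal/mol apart, within the allowance.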